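Student: How close can someone come to the barrier and the transition-state geometry of this hydroxyl shift from the drawn structures alone?

Tutor: Let us begin with what the forecaster could see. It had the reactant `C=C/[C:8](C)=[N:7]\[CH:1](N)[OH:9]` and the product `C=C[C:8](C)(/[N:7]=[CH:1]/N)[OH:9]`, the list of bonds that change, and the name of the method and the medium. It had no energy, no distance and no bond order from any calculation.

The drawings themselves say this. In the reactant O9 is bonded to C1, which also carries an amino group and is bonded to N7. C8 carries a methyl group and a vinyl group. In the product O9 is bonded to C8. Between the two pictures C8-O9 forms and C1-O9 breaks. C8-N7 drops to a single bond and C1-N7 rises to a double bond. The reacting atoms C1, N7, C8 and O9 make a ring of four atoms at the saddle point.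

Now the reasoning. The forecaster pictured O9 bridging the two carbons in that small ring, and it reasoned that such a four-centre shift should be costly. The forecaster argued that the amino group on C1 would feed electrons into the breaking carbon-oxygen bond, so that the cost should come down somewhat. The forecaster thought that the methyl and vinyl groups on C8 would not help the oxygen to approach. It expected the new amidine unit of the product to make the step release some energy, and it concluded that the transition state would be central. For the geometry, the forecaster expected O9 to sit almost evenly between the two carbons, with both partial bonds stretched and the one to C8 expected to be the longer.

Then the calculation, geometry first. At the saddle point it gives 2.24 Å for C8-O9 and 2.18 Å for C1-O9 at the transition state. To say how much bonding is left we need a convention: the charges are IAO charges and the bond orders are of Wiberg's kind, in the IAO basis, at B3LYP-D3(BJ)/def2-SVP on the data set's geometries. With it the calculation gives a C8-O9 bond order of 0.26 at the transition state and a C1-O9 bond order of 0.29. On how far each has come: C8-O9 has made 27% of its change in bond order, and C1-O9 has made 69% of its change in bond order. The oxygen carries a charge of -0.80 e on O9.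

For the energies a convention is needed as well: barriers are counted from the reactant as the data set optimised it on its own; unless something else is named they are given in electronic energy, in the gas phase, at B3LYP-D3/TZVP. The energies are the RGD1 data set's own, at B3LYP-D3/TZVP; the set assigned the saddle point to this reaction with a trained classifier and reports no path followed from it at a DFT level; bond orders and charges are ours, at B3LYP-D3(BJ)/def2-SVP on the data set's geometries. The calculation gives a barrier of 44.5 kcal/mol in electronic energy at B3LYP-D3/TZVP in the gas phase (above the reactant as the data set optimised it on its own). For the balance of the two sides it gives a reaction energy of -4.6 kcal/mol in electronic energy at B3LYP-D3/TZVP in the gas phase (between the molecules of the two sides, each as the data set optimised it on its own). For the way back it gives a reverse barrier of 49.1 kcal/mol in electronic energy at B3LYP-D3/TZVP in the gas phase (above the product as the data set optimised it on its own).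

Now the verdicts, item by item. On the height: the blind forecast of 44.0 kcal/mol for the barrier in electronic energy at B3LYP-D3/TZVP in the gas phase (above the reactant as the data set optimised it on its own) came out 0.5 kcal/mol too low, which counts as a hit. On the position of the saddle point: the blind forecast that the transition state would be central holds: the transition state is central. On the forming bond: the blind forecast of 2.00 Å for C8-O9 at the transition state came out 0.24 Å too short. On the breaking bond: the forecast of 1.95 Å for C1-O9 came out 0.23 Å too short.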